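Which bonds have to be made and broken, and between which named atoms, in `CS[C:5](=[S:4])[O:3][C@@:1]1(C(C)=O)CCCC[CH2:6]1>>CS[C:5]([SH:4])=[O:3].CC(=O)[C:1]1=[CH:6]CCCC1`? As drawn, from left to right, this step is a Chugaev elimination.

H6-S4 forms, while H6-C6 and C1-O3 break. Three further bonds change their order: C6-C1 rises to a double bond, O3-C5 rises to a double bond, and C5-S4 drops to a single bond.

What is the starting molecule? `CS[C:5](=[S:4])[O:3][C:1]1(C(C)=O)CCCC[CH2:6]1` is built on a ring of six carbons. C1 is one of these ring carbons; it carries an acetyl group and the oxygen O3, and it bears no hydrogen. O3 links C1 to C5, the thiocarbonyl carbon. C5 holds the double bond to S4 and also a methylthio group.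

What sits at the other end of the reacting atoms? C6 is the ring methylene next to C1, and H6 is one of its two hydrogens. The remaining four ring carbons are methylene groups and are untouched by the bond changes, and the acetyl and methylthio groups stay in place.

How are the reacting atoms joined at the saddle point? There C1, O3, C5, S4, H6 and C6 form a ring of six atoms, and the acetyl carbonyl group is s-cis to the forming C6-C1 double bond.

What comes out? Two molecules do. `CC(=O)[C:1]1=[CH:6]CCCC1` keeps its carbon ring, which now holds a double bond, with the acetyl group on C1 and a single hydrogen left on C6. `CS[C:5](=[O:3])[SH:4]` is new: its C5 bears a carbonyl oxygen, O3, and a thiol sulfur, S4, which carries the former H6.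

On geometries from B3LYP-D3(BJ)/def2-SVP throughout: electronic energies in the gas phase, with barriers from the reactant at its lowest located minimum. This step's barrier reads 25.0 kcal/mol at B3LYP/def2-SVP and 23.5 kcal/mol at B3LYP-D3(BJ)/def2-SVP, a move by -1.5 kcal/mol. Of its class 41 steps are computed alike: for them that move has a median of -0.5 kcal/mol, and eight of ten lie between -1.6 kcal/mol and +0.6 kcal/mol: this step lies inside that span. Between B3LYP/def2-SVP and B3LYP-D3(BJ)/def2-SVP the class's median move is small, -0.5 kcal/mol: on a next step of this class computed alike it is the allowance that counts: 1.1 kcal/mol around the barrier at B3LYP/def2-SVP with the median added, as in eight of ten or more of these steps. Tried on this step: 24.5 kcal/mol expected, 23.5 kcal/mol found at B3LYP-D3(BJ)/def2-SVP: off by 1.0 kcal/mol, inside the allowance.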